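What can be read off the drawn structures before any energy is asked for? In `Br[C:1]#[N+:2][O-:7]` the carbon C1 bears a bromine and is tied to N2, which bears the formally negative oxygen O7. In `CC(=O)/[CH:8]=[CH:5]/C(C)C` the alkene carbon C8 sits next to the acetyl group, and C5 bears the isopropyl group. The product `CC(=O)[C@@H:8]1[C:1](Br)=[N:2][O:7][C@H:5]1C(C)C` has a ring of five atoms. C1-C8 forms and O7-C5 forms in the same step.

How high a climb would one expect from that alone? The forecaster reasoned that both bonds would be made in a single transition state with no intermediate. It thought the acetyl group would help the alkene to interact with the dipole, while the bromine should make the dipole somewhat less reactive. The isopropyl group was expected to cost little next to a small oxygen. The forecaster judged that the barrier should be an ordinary one for this class of cycloaddition. For the reaction energy, the forecaster argued that trading two pi bonds for two sigma bonds should place the product well below the reactants, somewhat tempered, it thought, by the loss of enone conjugation.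

Before any number can be weighed, its convention has to be known: unless something else is named, an energy here is an electronic energy at ωB97M-V/def2-TZVP on geometries from B3LYP-D3(BJ)/def2-SVP in the gas phase, and a barrier is counted from the separated molecules. On those terms the saddle point stands at a 9.3 kcal/mol barrier in electronic energy above the separated molecules at ωB97M-V/def2-TZVP//B3LYP-D3(BJ)/def2-SVP in the gas phase. The blind forecast of 13.5 kcal/mol for the barrier in electronic energy above the separated molecules at ωB97M-V/def2-TZVP//B3LYP-D3(BJ)/def2-SVP in the gas phase was 4.2 kcal/mol too high. As for the product side, the blind forecast of -42.0 kcal/mol for the reaction energy in electronic energy between the separate, relaxed molecules of the two sides at ωB97M-V/def2-TZVP//B3LYP-D3(BJ)/def2-SVP in the gas phase was 14.6 kcal/mol too high.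

Is that the only figure this saddle point can carry? What does the vibrational ground state add? Here going from electronic energy to electronic energy with zero-point energy at B3LYP-D3(BJ)/def2-SVP in the gas phase moves the barrier, counted from the separated molecules, by 0.5 kcal/mol, which counts as about the same. Thermal terms come next, and going from electronic energy to enthalpy at B3LYP-D3(BJ)/def2-SVP in the gas phase moves the barrier, counted from the separated molecules, by 0.2 kcal/mol, which counts as about the same. The free energy of activation is the free-energy gap between the saddle point and the chosen starting state, the quantity that enters a rate expression. In the calculation, going from electronic energy to free energy (harmonic, 1 atm) at B3LYP-D3(BJ)/def2-SVP in the gas phase raises the barrier, counted from the separated molecules, by 12.5 kcal/mol. Which number results depends on how soft vibrations are handled, and the alternative treatment yields a 22.2 kcal/mol barrier in free energy (low modes after Grimme, 1 atm) above the separated molecules at ωB97M-V/def2-TZVP//B3LYP-D3(BJ)/def2-SVP in the gas phase. The standard state also has to be named, and the other choice leaves a 20.0 kcal/mol barrier in free energy (harmonic, 1 M) above the separated molecules at ωB97M-V/def2-TZVP//B3LYP-D3(BJ)/def2-SVP in the gas phase.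

What remains to be asked is how the figure depends on the method applied to fixed geometries: with the saddle point and the minima on both sides kept as optimised at B3LYP-D3(BJ)/def2-SVP, the barrier in electronic energy above the separated molecules in the gas phase comes to 4.2 kcal/mol at B3LYP-D3(BJ)/def2-SVP, 2.0 kcal/mol at B3LYP-D3(BJ)/6-31G(d), 12.9 kcal/mol at M06-2X/def2-TZVP, 7.3 kcal/mol at PBE0-D3(BJ)/def2-TZVP and 9.3 kcal/mol at ωB97M-V/def2-TZVP.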